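`CO[C:6](=[CH2:7])[O:2][CH2:3]/[CH:1]=[CH:4]/C1OCCO1>>CO[C:6]([CH2:7][C@@H:4](C1OCCO1)[CH:1]=[CH2:3])=[O:2]`

`CO[C:6](=[CH2:7])[O:2][CH2:3]/[CH:1]=[CH:4]/C(N)=O>>CO[C:6]([CH2:7][C@H:4](C(N)=O)[CH:1]=[CH2:3])=[O:2]`

One class holds both reactions shown: taken from left to right as drawn, either one is a Claisen-type [3,3]-sigmatropic rearrangement of an allyl vinyl or allyl aryl ether, sulfide or amine.

Between the two structures one thing changes: the group on C4, a 1,3-dioxolan-2-yl ring in the 1,3-dioxolan-2-yl member and a carbamoyl group in the carbamoyl member. On the left-hand side, each member is a single molecule, an allyl vinyl ether. C7 is a methylene end, double-bonded to C6; C6 carries a methoxy group and O2; O2 is joined to the methylene carbon C3; C3 is joined to C1, and C1 is double-bonded to C4. On the right-hand side, each member is a methyl ester with a terminal vinyl group: O2 is the carbonyl oxygen on C6, and C7 links C6 to C4. The right-hand side has the new bond C7-C4, and O2-C3 is lost. C6-O2 rises to a double bond, and C3-C1 rises to a double bond. C7-C6 drops to a single bond, and C1-C4 drops to a single bond. On both sides the changed group sits directly on C4, an atom whose bonds change: on the left C4 is one end of the double bond to C1, and on the right it holds C7, C1 and the group. The atom bonded to C4 is the ring carbon between the two ring oxygens in the 1,3-dioxolan-2-yl member and the carbonyl carbon in the carbamoyl member.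

The same structures, those optimised at B3LYP-D3(BJ)/def2-SVP, are used at both levels; gas phase and electronic energy are common to the four reaction energies; reaction energies are ranked with their signs, the more negative being the lower, and not ranked at 1.0 kcal/mol or less apart; for both members the reaction energy is taken between the reactant and the product, each at its lowest located minimum, right-hand side less left-hand side.

The 1,3-dioxolan-2-yl member's reaction energy at B3LYP/def2-SVP amounts to -36.5 kcal/mol, the carbamoyl member's to -32.9 kcal/mol: a difference of 3.6 kcal/mol, and the 1,3-dioxolan-2-yl member lies lower.

At B3LYP-D3(BJ)/def2-SVP, -38.0 kcal/mol is computed as the reaction energy of the 1,3-dioxolan-2-yl member, -33.9 kcal/mol as that of the carbamoyl member: the 1,3-dioxolan-2-yl member is lower in reaction energy by 4.1 kcal/mol.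

The difference, the carbamoyl member's reaction energy less the 1,3-dioxolan-2-yl member's, is itself a reaction energy: that of a formal exchange, the carbamoyl member's reaction run forwards and the 1,3-dioxolan-2-yl member's run backwards.

Between B3LYP/def2-SVP and B3LYP-D3(BJ)/def2-SVP the shifts in reaction energy are -1.5 kcal/mol for the 1,3-dioxolan-2-yl member, -1.0 kcal/mol for the carbamoyl member: the difference goes from +3.6 kcal/mol to +4.1 kcal/mol, a change of 0.5 kcal/mol.

The count for this class covers 1,479 pairs built from 1,517 reactions: a reaction energy shifts by 1.5 kcal/mol in the median, a difference by 0.7 kcal/mol (sizes only); eight in ten differences change by 1.5 kcal/mol at most; of 1,088 pairs with a lower member at B3LYP/def2-SVP, that member is still the lower at B3LYP-D3(BJ)/def2-SVP in 931, the other one in 5, and the call is too close in 152; this pair is part of that count.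

Given a further pair from this class, estimate the difference at B3LYP-D3(BJ)/def2-SVP by the one at B3LYP/def2-SVP; eight times out of ten the two lie within 1.5 kcal/mol; the lower member stays the lower in 931 of 1,088 pairs that can be ranked; the 0.7 kcal/mol of a difference compares with 1.5 kcal/mol for a reaction energy on its own: at least double; the 1.5 kcal/mol reflects how the differences scatter, not how accurate either level is.

For this pair the rule is off by 0.5 kcal/mol, a miss within the 1.5 kcal/mol that covers eight pairs in ten; the 1,3-dioxolan-2-yl member stays the lower member, at B3LYP/def2-SVP and at B3LYP-D3(BJ)/def2-SVP.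

How often such an estimate holds was counted on some computed cases of the class; for further cases it may hold less often.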